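`COC(=O)c1ccc([CH2:9][CH2:5][O:3][CH:1]=[O:7])cc1>>COC(=O)c1ccc([CH:9]=[CH2:5])cc1.[O:3]=[CH:1][OH:7]`

`CC(=O)N(C)[CH2:9][CH2:5][O:3][CH:1]=[O:7]>>CC(=O)N(C)[CH:9]=[CH2:5].[O:3]=[CH:1][OH:7]`

The pair shown is made of two reactions of a single class: from left to right as drawn, an ester pyrolysis (syn elimination of an acid from a carboxylic or carbonic ester) each time.

One change separates the two structures: the group on C9, a 4-(methoxycarbonyl)phenyl group in the 4-(methoxycarbonyl)phenyl member and an acetyl(methyl)amino group in the acetyl(methyl)amino member. The left-hand side of each reaction holds one molecule, a formate ester. Its two-carbon chain runs from C9, which bears H9, to C5, which bears the ester oxygen O3; O3 is joined to the formyl carbon C1, and C1 bears the carbonyl oxygen O7. The right-hand side holds two molecules, an alkene made of the chain and formic acid made of the formate part with H9 added.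

For both reactions, H9-O7 forms, while H9-C9 and C5-O3 break. C9-C5 rises to a double bond, O3-C1 rises to a double bond, and C1-O7 drops to a single bond.

The changed group stands on C9 on both sides, directly on an atom whose bonds change. On the left-hand side that atom is a saturated carbon next to C5; on the right-hand side it is an alkene carbon. In the 4-(methoxycarbonyl)phenyl member, a ring carbon is the atom attached to C9, and the methoxycarbonyl group lies further off, at the opposite ring position. In the acetyl(methyl)amino member, the nitrogen is attached to C9, and the acetyl and methyl groups stand on that nitrogen.

The reaction energies compared are electronic ones, from the single level B3LYP-D3(BJ)/def2-SVP; lower means more negative or less positive, and a lower member is named only where the two differ by more than 1.0 kcal/mol; a reaction energy is, for both members, the difference between the separate, relaxed molecules of the two sides, left-hand side subtracted from right-hand side; in the solvent model no structure is relaxed again: reactants and products stand as optimised in the gas phase.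

The 4-(methoxycarbonyl)phenyl member's reaction energy in the gas phase amounts to 17.5 kcal/mol, the acetyl(methyl)amino member's to 16.0 kcal/mol; the difference comes to 1.5 kcal/mol, and the lower value belongs to the acetyl(methyl)amino member.

For the reaction energy in a conductor-like polarizable continuum model of acetonitrile the calculation returns 14.9 kcal/mol for the 4-(methoxycarbonyl)phenyl member and 13.5 kcal/mol for the acetyl(methyl)amino member; the acetyl(methyl)amino member's reaction energy is the lower of the two, by 1.4 kcal/mol.

The acetyl(methyl)amino member's reaction energy less the 4-(methoxycarbonyl)phenyl member's equals the energy of an exchange on paper, in which the acetyl(methyl)amino member's reaction runs forwards and the 4-(methoxycarbonyl)phenyl member's backwards.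

The 4-(methoxycarbonyl)phenyl member's reaction energy shifts by -2.6 kcal/mol between the gas phase and the conductor-like model of acetonitrile; the acetyl(methyl)amino member's shifts by -2.5 kcal/mol; that takes the difference from -1.5 kcal/mol to -1.4 kcal/mol: a change of 0.1 kcal/mol.

For this class the count runs over 156 pairs, which draw on 168 reactions: signs aside, the median is 2.9 kcal/mol for a reaction energy's shift and 0.3 kcal/mol for a difference's change, and 0.6 kcal/mol bounds the change in eight pairs out of ten; of 87 pairs with a lower member in the gas phase, that member is still the lower in the conductor-like model of acetonitrile in 75, the other one in none, and the call is too close in 12; this pair was itself counted.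

In the case of one more pair from this class, take the difference as it stands in the gas phase and use that value in the conductor-like model of acetonitrile: eight pairs out of ten stay within 0.6 kcal/mol; the lower member stays the lower in 75 of 87 pairs that can be ranked; single reaction energies are shifted at least twice as much, 2.9 kcal/mol against 0.3 kcal/mol in the median; whether the continuum model is right in itself, these counts do not say.

The rule, applied to this pair, misses by 0.1 kcal/mol, within the 0.6 kcal/mol allowed; and the acetyl(methyl)amino member keeps the lower reaction energy from the gas phase to the conductor-like model of acetonitrile.

How often such an estimate holds was counted on some computed cases of the class; for further cases it may hold less often.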